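Two bonds to track in `COc1ccccc1C[S@@H+:3][SiH2-:7]>>COc1ccccc1C[S:3][SiH3:7]`: Si7-H3 forms and S3-H3 breaks. As drawn, from left to right, this step is a shift of a hydrogen from sulfur to silicon in the Lewis adduct of a silylene with a single thiol molecule, the second half of the insertion into the S-H bond, computed in the gas phase.

Reading the drawing: S3 carries H3, Si7 and a methylene group. That methylene leads to a benzene ring, and the adjacent ring carbon bears a methoxy group. Si7 holds two hydrogens besides H3's destination, and nothing else apart from S3. S3 is drawn with a formal plus and Si7 with a formal minus. In the product, `COc1ccccc1C[S:3][SiH3:7]`, both are neutral and Si7 holds three hydrogens.

For the numbers in these notes: the charges are IAO charges and the bond orders are of Wiberg's kind, in the IAO basis, at B3LYP-D3(BJ)/def2-SVP.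

Open questions. Where is H3 at the saddle point? How far has each of the two bonds come, and is one further along than the other? What becomes of the formal charges? How high is the climb, and where does the step end?

The two ends of the path have S3-H3 measuring 1.36 Å at the reactant end of the path and Si7-H3 measuring 1.49 Å at the product end of the path. Between them, the optimised saddle point has 1.65 Å for Si7-H3 and 1.62 Å for S3-H3 at the transition state. The bonding there comes out as an Si7-H3 bond order of 0.54 and an S3-H3 bond order of 0.44. Si7-H3 has covered 58% of the way to its product bond order, and S3-H3 has covered 57% of the way to its product bond order. Si7-H3 and S3-H3 are about equally far along at the transition state. The saddle point is central, and the path runs in one stage.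

Si7-S3 is drawn single on both sides; the calculation gives an Si7-S3 bond order of 0.79 at the transition state.

Now the charges on sulfur and silicon. Sulfur appears as S3 with a charge of 0.21 e at the reactant end of the path and S3 with a charge of -0.03 e at the transition state. On the other side stands Si7 with a charge of -0.07 e at the reactant end of the path and Si7 with a charge of 0.16 e at the transition state. The migrating hydrogen appears as H3 with a charge of 0.09 e at the reactant end of the path and H3 with a charge of 0.06 e at the transition state.

Now the height. What follows is electronic energy at M06-2X/def2-TZVP on geometries from B3LYP-D3(BJ)/def2-SVP in the gas phase, with each barrier counted from the reactant at its lowest located minimum, wherever nothing else is named. The saddle point stands at a barrier of 19.8 kcal/mol above the reactant at its lowest located minimum, in electronic energy at M06-2X/def2-TZVP//B3LYP-D3(BJ)/def2-SVP in the gas phase. The step closes with a reaction energy that comes to -44.8 kcal/mol between the reactant and the product, each at its lowest located minimum, in electronic energy at M06-2X/def2-TZVP//B3LYP-D3(BJ)/def2-SVP in the gas phase.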